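`C[C:2](C)([C:3]#[CH:6])[O:7][S@:8](=O)C1CCC1`

On the board we have two bonds to deal with: C6-S8 has to form and C2-O7 has to break, in `C[C:2](C)([C:3]#[CH:6])[O:7][S@:8](=O)C1CCC1>>C[C:2](C)=[C:3]=[CH:6][S:8](=O)(C1CCC1)=[O:7]`. The step drawn here, read from left to right, is a [2,3] rearrangement of a propargyl sulfinate to an allenyl sulfone.

Let us read the left side slowly. C2 carries two methyl groups, the alkyne through C3, and O7. O7 links C2 to the sulfur S8, which also holds a second oxygen, drawn double, and a four-membered carbon ring. C6 is the alkyne's terminal carbon and bears one hydrogen. Now the right side. S8 is bonded to C6, and O7 no longer touches carbon. C3-C2 rises to a double bond, C6-C3 goes from triple to double as drawn, and O7-S8 gains double-bond character. The three carbons C2, C3 and C6 now form the allene.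

That leaves us with questions for the board. How long are the two reacting bonds at the saddle point? Which of them has come further? Does anything interrupt the path? And where does charge collect as O7 parts from C2?

C2, C3, C6, S8 and O7 make up a ring of five atoms at the transition state. This structure has a single imaginary frequency of 327i cm-1, and of the stretching of the two forming and breaking bonds in the imaginary mode, C2-O7 makes up 67%. Its geometry shows 2.39 Å for C6-S8 and 1.93 Å for C2-O7 at the transition state. For comparison, the ends of the path give C2-O7 at 1.45 Å at the reactant end of the path and C6-S8 at 1.81 Å at the product end of the path.

How far has each bond travelled? Bond orders are Wiberg bond orders in the IAO basis and charges are IAO charges, at B3LYP-D3(BJ)/def2-SVP. We find that C6-S8 has made 36% of its change in bond order at the transition state, and that C2-O7 has made 54% of its change in bond order. C2-O7 is further along than C6-S8 at the transition state. Taking the pair, the two forming and breaking bonds have made 45% of their change in bond order on average at the transition state. The saddle point is central. Is there any pause along the way? Along the path the bonds change in one stage.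

Let us look at the neighbouring bonds as well. The same structure has an O7-S8 bond order of 0.97 at the transition state, beside a C3-C2 bond order of 1.29.

Now the charges. On the oxygen we read a charge of -0.58 e on O7 at the reactant end of the path, and then a charge of -0.74 e on O7 at the transition state. Its sulfur neighbour has a charge of 1.22 e on S8 at the reactant end of the path, and then a charge of 1.44 e on S8 at the transition state. For the carbon that O7 leaves, we read a charge of 0.23 e on C2 at the reactant end of the path, and then a charge of 0.21 e on C2 at the transition state.

Only now do we ask how high the pass is. The setting, unless another is named: electronic energy, ωB97M-V/def2-TZVP//B3LYP-D3(BJ)/def2-SVP, the gas phase, with a barrier measured from the reactant at its lowest located minimum. For this step the calculation gives a barrier of 31.0 kcal/mol at ωB97M-V/def2-TZVP//B3LYP-D3(BJ)/def2-SVP in the gas phase, in electronic energy, above the reactant at its lowest located minimum. And where does the step end, once the allene stands on the board? It ends at a -13.4 kcal/mol reaction energy at ωB97M-V/def2-TZVP//B3LYP-D3(BJ)/def2-SVP in the gas phase, in electronic energy, between the reactant and the product, each at its lowest located minimum.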